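On seeing `O=[C:7]1[C@H:1]2[C@@H](c3ccc(C(F)(F)F)cc3)C[C@H:8]([CH:9]=[CH:2]2)[O:5]1>>O=[C:7]=[O:5].FC(F)(F)c1ccc([C@H]2C[CH:8]=[CH:9][CH:2]=[CH:1]2)cc1`, the forecaster thought the bridge made of C7 and O5 should leave as carbon dioxide, and the carbocycle should relax into a cyclohexadiene.

The step drawn here, read from left to right, is a retro-Diels-Alder loss of carbon dioxide from the bicyclic adduct of a 2-pyrone and an alkene.

Reading the drawing for myself, so that later I can redo this from the structures alone. C7 is the carbonyl carbon of the lactone, joined to C1 and to the ring oxygen O5, and O5 is joined to C8. C1 and C8 are the two bridgeheads, and C2 and C9 carry the double bond that links them. The carbocycle of the reactant is a six-membered ring. The aryl ring with its trifluoromethyl group stands on the carbon next to C1, and a methylene carbon stands next to C8. Two bonds break, C1-C7 and C8-O5. C2-C9 drops to a single bond, C1-C2 and C9-C8 rise to double bonds, and O5-C7 rises to a double bond. The product side is carbon dioxide plus a cyclohexadiene that still carries the aryl ring.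

The forecaster reasoned that six electrons move in a cycle and that no intermediate should be needed. It thought the aryl ring should barely perturb the barrier, because it judged that ring unconjugated with the forming diene. The forecaster judged the height of the barrier from the heating that bicyclic lactones of this kind should need before they lose carbon dioxide. For the two breaking bonds it expected unequal stretching. The forecaster reasoned that C8-O5 should be the more polar and weaker bond and should stretch further. It thought C1-C7 should lag somewhat. It also reasoned that both bonds should be well extended at the saddle point. The forecaster concluded that the transition state should be central in character.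

Now the calculation, which locates a saddle point with a single imaginary frequency of 495i cm-1.

How far has each bond stretched by then? For the carbon-carbon bond, the path starts with C1-C7 at 1.53 Å at the reactant end of the path, and the saddle point has C1-C7 at 1.77 Å at the transition state. The forecast of 2.15 Å for C1-C7 is 0.38 Å longer than the calculated value. For the carbon-oxygen bond, the path begins with C8-O5 at 1.45 Å at the reactant end of the path and reaches C8-O5 at 2.22 Å at the transition state. The forecast of 2.25 Å for C8-O5 is 0.03 Å longer than the calculated value and counts as a hit.

What carries the motion across the saddle point? Of the stretching of the two breaking bonds in the imaginary mode, C1-C7 makes up 60%.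

Next, how high is the climb? What follows is free energy (harmonic, 1 M) at PBE0-D3(BJ)/def2-SVP on geometries from B3LYP-D3(BJ)/def2-SVP in the gas phase wherever nothing else is named, with each barrier counted from the reactant at its lowest located minimum. The step costs a barrier in free energy (harmonic, 1 M) above the reactant at its lowest located minimum at PBE0-D3(BJ)/def2-SVP//B3LYP-D3(BJ)/def2-SVP in the gas phase that comes to 33.7 kcal/mol. The blind forecast of 31.0 kcal/mol for the barrier in free energy (harmonic, 1 M) above the reactant at its lowest located minimum at PBE0-D3(BJ)/def2-SVP//B3LYP-D3(BJ)/def2-SVP in the gas phase lies 2.7 kcal/mol under the calculated value. Across the whole step the calculation gives a reaction energy of -11.1 kcal/mol in free energy (harmonic, 1 M) between the separate, relaxed molecules of the two sides at PBE0-D3(BJ)/def2-SVP//B3LYP-D3(BJ)/def2-SVP in the gas phase.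

That leaves the look of the saddle point, and for that I want bond orders. By bond order is meant the Wiberg bond order in the IAO basis, by charge the IAO charge, at B3LYP-D3(BJ)/def2-SVP. The two breaking bonds keep a bond order of 0.61 for C1-C7 at the transition state and a bond order of 0.26 for C8-O5. Around the carbocycle the structure has a bond order of 1.26 for C1-C2, a bond order of 1.44 for C9-C8 and a bond order of 1.45 for C2-C9. The carbon dioxide unit on its way out carries a bond order of 1.49 for O5-C7. C1-C7 has made 35% of its change in bond order, while C8-O5 has made 72% of its change in bond order. On average the two breaking bonds stand at 54% of their change in bond order. The blind forecast that the transition state would be central holds: the saddle point is central.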